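`O=C1CC[N+:8](=[CH2:9])[N-:3]1.CC[C:1]#[C:5]C>>CC[C:1]1=[C:5](C)[N:3]2C(=O)CC[N:8]2[CH2:9]1`

`O=C1CC[N+:8](=[CH2:9])[N-:3]1.C[C:5]#[C:1]Br>>C[C:5]1=[C:1](Br)[CH2:9][N:8]2CCC(=O)[N:3]21`

Read from left to right, both reactions drawn here are of one class: each is a 1,3-dipolar cycloaddition of an azomethine imine to an alkyne.

Both reactions start from the same five-membered ring, which holds N3, N8, a carbonyl carbon bonded to N3 and two ring methylene carbons. N8 carries the positive formal charge and an exocyclic double bond to the methylene carbon C9; N3 carries the negative formal charge and is bonded directly to N8. The partner in each case is an alkyne with the triple bond C1-C5, and C5 bears a methyl group in both. Two bonds form in each reaction: C9-C1 and N3-C5. In the same step, C9-N8 drops to a single bond and C1-C5 becomes a double bond; no bond breaks as drawn. The one group that is changed stands on C1, an atom that gains a bond: the ethyl member has an ethyl group there, the bromo member a bromine atom. Each product is a neutral bicycle of two five-membered rings that share the nitrogen-nitrogen bond. In the new ring, C1 and C5 are joined by the double bond, C1 still bears the changed group, and C9 is a ring methylene.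

The geometries come from B3LYP-D3(BJ)/def2-SVP for both levels; two barriers that lie 1.0 kcal/mol or less apart count as too close to call; electronic energy and the gas phase apply to every barrier here; for either member a barrier is the height above the separated molecules. At B3LYP/def2-SVP one finds a barrier of 14.7 kcal/mol for the ethyl member and of 12.3 kcal/mol for the bromo member; between the two lies a gap of 2.4 kcal/mol, the bromo member being the lower. The ethyl member comes to a barrier of 6.1 kcal/mol at B3LYP-D3(BJ)/def2-SVP, the bromo member to one of 3.8 kcal/mol: the two lie 2.3 kcal/mol apart, and the bromo member has the lower barrier. The barriers move by -8.6 kcal/mol for the ethyl member and by -8.5 kcal/mol for the bromo member between B3LYP/def2-SVP and B3LYP-D3(BJ)/def2-SVP; with its sign, as the bromo member's barrier less the ethyl member's, the gap reads -2.4 kcal/mol and then -2.3 kcal/mol: a move of 0.1 kcal/mol. For the 150 pairs counted in this class, which 171 reactions make up, the median size of a barrier's move is 8.2 kcal/mol, that of a gap's move 0.5 kcal/mol; 1.1 kcal/mol or less is the move of eight gaps in ten; 103 of the pairs have a gap that is called at B3LYP/def2-SVP: at B3LYP-D3(BJ)/def2-SVP the order is kept in 94 of these, turned round in 1 and too close to call in 8; the class's count takes in this pair too. For a further pair of this class, the gap at B3LYP/def2-SVP stands for the gap at B3LYP-D3(BJ)/def2-SVP, give or take 1.1 kcal/mol in eight cases of ten; the barriers themselves move at least twice as far: 8.2 kcal/mol in the median against 0.5 kcal/mol; none of these numbers says how accurate either level is. This pair's own move of the gap, 0.1 kcal/mol, lies within the 1.1 kcal/mol that covers eight cases of ten; the order of the two holds, with the bromo member the lower at B3LYP/def2-SVP as at B3LYP-D3(BJ)/def2-SVP.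

How often such an estimate holds was counted on some computed cases of the class; for further cases it may hold less often.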